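The reaction as drawn is `C/[CH:7]=[CH:1]/[CH:6]=[CH:4]/Cl.Fc1cccc(C[CH:3]=[O:8])c1>>C[C@H:7]1[CH:1]=[CH:6][C@@H:4](Cl)[O:8][C@@H:3]1Cc1cccc(F)c1`, and the bonds that have to change stand in it: C7-C3 forms, C4-O8 forms, C3-O8 drops to a single bond, C7-C1 drops to a single bond, C6-C4 drops to a single bond, and C1-C6 rises to a double bond. The product holds a ring of six atoms: C3, C7, C1, C6, C4 and O8. The chlorine stays on C4 and the methyl group stays on C7. The transition state of this step is exo, and its reacting atoms form a ring of six atoms.

As drawn, from left to right, this step is a hetero-Diels-Alder reaction of a diene with a heterodienophile.

That saddle point has one geometry, but what has to be known before anyone quotes its height? Which kind of energy is meant? From which starting point is the height counted? A number given with neither answer cannot be checked, so both have to be settled as the number is given.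

The convention comes at the outset: unless something else is named, an energy here is an electronic energy at ωB97M-V/def2-TZVP on geometries from B3LYP-D3(BJ)/def2-SVP in the gas phase and a barrier is counted from the separated molecules. On that footing the step carries a barrier that comes to 24.2 kcal/mol above the separated molecules, in electronic energy at ωB97M-V/def2-TZVP//B3LYP-D3(BJ)/def2-SVP in the gas phase.

What is left of this figure once zero-point energy enters? The saddle point then stands at a barrier that comes to 26.4 kcal/mol above the separated molecules, in electronic energy with zero-point energy at ωB97M-V/def2-TZVP//B3LYP-D3(BJ)/def2-SVP in the gas phase. And in the next kind of energy, the enthalpy? Here the calculation arrives at a barrier that comes to 25.3 kcal/mol above the separated molecules, in enthalpy at ωB97M-V/def2-TZVP//B3LYP-D3(BJ)/def2-SVP in the gas phase.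

What of free energy? The step now carries a barrier that comes to 41.2 kcal/mol above the separated molecules, in free energy (harmonic, 1 atm) at ωB97M-V/def2-TZVP//B3LYP-D3(BJ)/def2-SVP in the gas phase. Does the treatment of the low modes have to be named as well? With the second treatment the saddle point stands at a barrier that comes to 41.6 kcal/mol above the separated molecules, in free energy (low modes after Grimme, 1 atm) at ωB97M-V/def2-TZVP//B3LYP-D3(BJ)/def2-SVP in the gas phase.

One further choice remains open in any free energy. A standard state names the reference concentration or pressure at which each species in a free energy is taken, and for dissolved species that reference is a fixed molar concentration. With that reference, the harmonic treatment brings a barrier that comes to 39.3 kcal/mol above the separated molecules, in free energy (harmonic, 1 M) at ωB97M-V/def2-TZVP//B3LYP-D3(BJ)/def2-SVP in the gas phase. The treatment of the low modes brings a barrier that comes to 39.7 kcal/mol above the separated molecules, in free energy (low modes after Grimme, 1 M) at ωB97M-V/def2-TZVP//B3LYP-D3(BJ)/def2-SVP in the gas phase.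

Each count so far began at the separated molecules. Where else can a count begin? The two partners also form a complex, and that minimum stands at the reactant end of the path. Counted from there, the step has a barrier that comes to 26.8 kcal/mol above the complex of the two partners, in electronic energy at ωB97M-V/def2-TZVP//B3LYP-D3(BJ)/def2-SVP in the gas phase. In enthalpy the same saddle point has a barrier that comes to 26.6 kcal/mol above the complex of the two partners, in enthalpy at ωB97M-V/def2-TZVP//B3LYP-D3(BJ)/def2-SVP in the gas phase. In free energy the calculation arrives at a barrier that comes to 31.7 kcal/mol above the complex of the two partners, in free energy (harmonic, 1 atm) at ωB97M-V/def2-TZVP//B3LYP-D3(BJ)/def2-SVP in the gas phase. The molar reference brings a barrier that comes to 31.7 kcal/mol above the complex of the two partners, in free energy (harmonic, 1 M) at ωB97M-V/def2-TZVP//B3LYP-D3(BJ)/def2-SVP in the gas phase.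

How far apart do the two starting points lie for the method that made the geometries?

Counted from the complex of the two partners the barrier in electronic energy at B3LYP-D3(BJ)/def2-SVP in the gas phase is 5.2 kcal/mol higher than counted from the separated molecules. One caution: in a basis of this size each partner borrows the other's basis functions once the two are close, which lowers the complex and the transition state by a few kcal/mol against the separated molecules (basis-set superposition).

Where does the step lead, once the saddle point is passed? The path ends at the product `C[C@H]1C=C[C@@H](Cl)O[C@@H]1Cc1cccc(F)c1`. The geometry method gives a -26.7 kcal/mol reaction energy between the minima at the two ends of the path, in electronic energy at B3LYP-D3(BJ)/def2-SVP in the gas phase. The step has a -29.6 kcal/mol reaction energy between the minima at the two ends of the path, in electronic energy at ωB97M-V/def2-TZVP//B3LYP-D3(BJ)/def2-SVP in the gas phase.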